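`c1csc([C:3]#[N+:1][O-:9])c1.O=[N+]([O-])[CH:2]=[CH2:6]`

A thiophene ring stands on C3 and a nitro group stands on C2 in the reaction `c1csc([C:3]#[N+:1][O-:9])c1.O=[N+]([O-])[CH:2]=[CH2:6]>>O=[N+]([O-])[C@@H:2]1[O:9][N:1]=[C:3](c2cccs2)[CH2:6]1`. On the left of the arrow, C3 is triply bonded to N1, and N1 carries O9, which has a negative formal charge. C2 is double-bonded to C6, a methylene end. On the right, C3-C6 and O9-C2 are new bonds, and a ring of five atoms closes through O9, N1, C3, C6 and C2. C6-C2 drops to a single bond, and C3-N1 is drawn as a double bond. The step drawn here, read from left to right, is a 1,3-dipolar cycloaddition of a nitrile oxide to an alkene.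

How high is the barrier of this step? Does that height stay put when the kind of energy, the level of theory and the medium change? Energies are given in electronic energy at ωB97M-V/def2-TZVP//B3LYP-D3(BJ)/def2-SVP in the gas phase and a barrier is counted from the separated molecules, unless something else is named. The calculation places the step at a barrier that comes to 10.6 kcal/mol in electronic energy above the separated molecules at ωB97M-V/def2-TZVP//B3LYP-D3(BJ)/def2-SVP in the gas phase.

The kinds of energy come in turn. With zero-point energy, the step shows a barrier that comes to 11.5 kcal/mol in electronic energy with zero-point energy above the separated molecules at ωB97M-V/def2-TZVP//B3LYP-D3(BJ)/def2-SVP in the gas phase. The enthalpy of activation is the difference in enthalpy between the transition state and the separated reactants at a given temperature. For this saddle point, the step has a barrier that comes to 11.0 kcal/mol in enthalpy above the separated molecules at ωB97M-V/def2-TZVP//B3LYP-D3(BJ)/def2-SVP in the gas phase. Free energy comes next, and the harmonic treatment yields a barrier that comes to 23.5 kcal/mol in free energy (harmonic, 1 atm) above the separated molecules at ωB97M-V/def2-TZVP//B3LYP-D3(BJ)/def2-SVP in the gas phase. The treatment of the low modes after Grimme brings a barrier that comes to 24.6 kcal/mol in free energy (low modes after Grimme, 1 atm) above the separated molecules at ωB97M-V/def2-TZVP//B3LYP-D3(BJ)/def2-SVP in the gas phase. On the other standard state, the harmonic treatment yields a barrier that comes to 21.6 kcal/mol in free energy (harmonic, 1 M) above the separated molecules at ωB97M-V/def2-TZVP//B3LYP-D3(BJ)/def2-SVP in the gas phase. That same standard state, with the low modes after Grimme, brings a barrier that comes to 22.7 kcal/mol in free energy (low modes after Grimme, 1 M) above the separated molecules at ωB97M-V/def2-TZVP//B3LYP-D3(BJ)/def2-SVP in the gas phase.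

What becomes of the electronic barrier when the geometries stay fixed and the method of the energy evaluation changes? Level after level on the same structures (the saddle point and the minima on both sides, from B3LYP-D3(BJ)/def2-SVP), the barrier in electronic energy above the separated molecules in the gas phase reads 6.3 kcal/mol at B3LYP-D3(BJ)/def2-SVP, 9.6 kcal/mol at M06-2X/6-31G(d), 13.2 kcal/mol at M06-2X/def2-TZVP, 6.3 kcal/mol at PBE0-D3(BJ)/def2-SVP and 10.6 kcal/mol at ωB97M-V/def2-TZVP. Each of these can be set against the level of the geometry itself. In that comparison, in electronic energy in the gas phase, the change from B3LYP-D3(BJ)/def2-SVP to M06-2X/6-31G(d)//B3LYP-D3(BJ)/def2-SVP raises the barrier, counted from the separated molecules, by 3.3 kcal/mol. Likewise, in electronic energy in the gas phase, the change from B3LYP-D3(BJ)/def2-SVP to M06-2X/def2-TZVP//B3LYP-D3(BJ)/def2-SVP raises the barrier, counted from the separated molecules, by 6.9 kcal/mol. The remaining pair comes last: in electronic energy in the gas phase, the change from B3LYP-D3(BJ)/def2-SVP to PBE0-D3(BJ)/def2-SVP//B3LYP-D3(BJ)/def2-SVP moves the barrier, counted from the separated molecules, by 0.0 kcal/mol: the two values count as about the same.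

How far does the barrier move once a continuum surrounds the molecules? Two solvents were treated, each with two continuum models. For the first solvent, at B3LYP-D3(BJ)/def2-SVP, in electronic energy, a conductor-like polarizable continuum model of acetonitrile in place of the gas phase moves the barrier, counted from the separated molecules, by 0.5 kcal/mol: the two values count as about the same. With its second model, at B3LYP-D3(BJ)/def2-SVP, in electronic energy, the SMD (solvation model based on density) continuum model of acetonitrile in place of the gas phase moves the barrier, counted from the separated molecules, by 0.1 kcal/mol: the two values count as about the same. For the second solvent, at B3LYP-D3(BJ)/def2-SVP, in electronic energy, a conductor-like polarizable continuum model of toluene in place of the gas phase moves the barrier, counted from the separated molecules, by 0.3 kcal/mol: the two values count as about the same. With its second model, at B3LYP-D3(BJ)/def2-SVP, in electronic energy, the SMD (solvation model based on density) continuum model of toluene in place of the gas phase moves the barrier, counted from the separated molecules, by 0.7 kcal/mol: the two values count as about the same.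

Where does the step lead? The path has a reaction energy of -37.0 kcal/mol in electronic energy between the minima at the two ends of the path at B3LYP-D3(BJ)/def2-SVP in the gas phase. The step shows a reaction energy of -46.8 kcal/mol in electronic energy between the minima at the two ends of the path at ωB97M-V/def2-TZVP//B3LYP-D3(BJ)/def2-SVP in the gas phase.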